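The bond that has to be broken in `CO[C@H:8]1[CH:9]=[C:7](Cc2ccccc2)[C:6]1=O>>CO/[CH:8]=[CH:9]/[C:7](Cc1ccccc1)=[C:6]=O` is C6-C8, and no bond between atoms that were unconnected in the reactant has to be made. The step drawn here, read from left to right, is an electrocyclic ring opening of a cyclobutenone to a vinylketene. The reactant is a four-membered carbocycle that holds one ketone carbonyl and one ring double bond. Its ring runs through C6, C7, C9 and C8, and the ring double bond joins C7 to C9. C6 is the carbonyl carbon, bonded to its oxygen, to C7 and to C8. C7 carries a benzyl group, C9 carries one hydrogen, and C8 is a stereocentre bearing a methoxy group and one hydrogen. The product is an open chain in which C8, C9, C7 and C6 are bonded in that sequence. C6-C7 rises to a double bond, and C6 stands between two double bonds, one to C7 and one to its oxygen. C7-C9 drops to a single bond. C9-C8 rises to a double bond, drawn trans, with the methoxy oxygen on C8 opposite C7 on C9. C8 is no longer a stereocentre. A reaction energy is the difference between the reactant and the product, each at its lowest located minimum; the energies are electronic, in the gas phase; the geometries come from B3LYP-D3(BJ)/def2-SVP and stay the same at both levels. At B3LYP-D3(BJ)/def2-SVP this step's reaction energy is -4.7 kcal/mol; at ωB97M-V/def2-TZVP it is -1.3 kcal/mol; that is a shift of +3.4 kcal/mol. For this class (919 counted steps), the shift has its median at +2.6 kcal/mol; +1.2 kcal/mol to +4.1 kcal/mol holds eight of ten; this step, one of those counted, lies inside that span. On a further step of the class, add 2.6 kcal/mol to its reaction energy at B3LYP-D3(BJ)/def2-SVP to estimate the one at ωB97M-V/def2-TZVP, with a margin of 1.5 kcal/mol, as far as that span reaches from the median; it is the shift's spread that the margin measures: how near either level comes to the true value is another matter. This step by the rule: -4.7 kcal/mol plus 2.6 kcal/mol comes to -2.1 kcal/mol; at ωB97M-V/def2-TZVP the calculation gives -1.3 kcal/mol, a gap of 0.8 kcal/mol, inside the margin.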